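Bonds to make and break in `C[C@@H:5](c1ccoc1)[C:8](=O)[CH:1]=[N+:9]=[N-:2]>>C[C@@H:5](c1ccoc1)[CH:1]=[C:8]=O.[N:9]#[N:2]`: C5-C1 has to be made, C5-C8 and C1-N9 have to be broken. The step drawn here, read from left to right, is a Wolff rearrangement. The reactant is a diazo ketone. C8 is its carbonyl carbon, with bonds to the oxygen, to C5 and to C1. C1 carries one hydrogen and the diazo unit: N9, formally positive, is bonded to C1 and to N2, and N2, formally negative, is the terminal atom. C5 is a stereocentre, drawn with a defined configuration. It carries a hydrogen, a methyl group and a five-membered furan ring, attached through a ring carbon that has no bond to the ring oxygen. Two molecules stand on the product side. One is dinitrogen, with N9-N2 drawn as a triple bond, where the reactant has it double. The other is a ketene: C8-C1 rises to a double bond, and C8 ends up with two double bonds, to C1 and to the oxygen. C5, with its hydrogen, methyl group and furan ring, passes to C1, whose neighbours are then its one hydrogen, C5 and C8. Barriers are told in electronic energy, at B3LYP-D3(BJ)/def2-SVP; the structures are the gas-phase ones throughout, and a solvent model is laid on them in single-point calculations; barriers are heights above the reactant at its lowest located minimum. The barrier of this step is 42.9 kcal/mol in a conductor-like polarizable continuum model of acetonitrile, 43.3 kcal/mol in the SMD (solvation model based on density) continuum model of acetonitrile; that makes a shift of +0.4 kcal/mol. With 110 steps of this class counted, the median shift of the barrier is +0.6 kcal/mol; eight of ten lie between +0.3 kcal/mol and +0.8 kcal/mol; this step belongs to those counted and lies within that span. With a further step of the class in view, add 0.6 kcal/mol to the value in the conductor-like model of acetonitrile, and the result estimates that step's barrier in the SMD model of acetonitrile; the margin that goes with the estimate is 0.3 kcal/mol, the farthest that the span runs from its median; the margin is on the shift alone, not on how true either model is. For the step at hand, 42.9 kcal/mol plus 0.6 kcal/mol gives 43.5 kcal/mol; the calculation in the SMD model of acetonitrile gives 43.3 kcal/mol, a distance of 0.2 kcal/mol, inside the margin; without the 0.6 kcal/mol of the rule the gap is 0.4 kcal/mol. On the same geometries the more reliable ωB97M-V/def2-TZVP puts this step's gas-phase barrier 8.0 kcal/mol lower than B3LYP-D3(BJ)/def2-SVP does.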